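`COC(=O)[C:2]1=[C:6](C(=O)N(C)C)[C@@H:7]2O[C@H:1]1[CH:5]=[CH:3]2`

An ester group and a dimethylamide group sit on C2 and C6, the two carbons of the substituted double bond, in the reaction `COC(=O)[C:2]1=[C:6](C(=O)N(C)C)[C@@H:7]2O[C@H:1]1[CH:5]=[CH:3]2>>COC(=O)[C:2]#[C:6]C(=O)N(C)C.o1[cH:7][cH:3][cH:5][cH:1]1`. The step drawn here, read from left to right, is a retro-Diels-Alder loss of an alkyne from a 7-oxanorbornadiene to a furan.

What is each molecule? The reactant `COC(=O)[C:2]1=[C:6](C(=O)N(C)C)[C@H:7]2[CH:3]=[CH:5][C@@H:1]1O2` is a single bicyclic molecule. An oxygen bridge spans C1 and C7, and its two carbon-carbon double bonds are C2-C6 and C3-C5. The product side has two molecules: the alkyne `COC(=O)[C:2]#[C:6]C(=O)N(C)C`, whose triple bond joins C2 and C6, and furan `c1ccoc1`, a ring of four carbons and one oxygen.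

Which bonds are gone? Two bonds break: C7-C6 and C1-C2. Each is a single bond from a bridgehead carbon to a carbon of the substituted double bond. With both of them gone, nothing links C2 and C6 to the rest of the reactant, and one molecule has become two.

Which bonds are new on the product side? No new pair of atoms is joined. The change lies in the bonds between atoms already joined. C2-C6 becomes the triple bond of the alkyne. In the other fragment, C7-C3 rises to a double bond, C5-C1 rises to a double bond, and C3-C5 drops to a single bond.

What else sits at the reacting atoms? C1 and C7 each carry one hydrogen and the bridge oxygen, which becomes the ring oxygen of furan. C3 and C5 each carry one hydrogen.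

Energies, geometries and harmonic frequencies alike come from B3LYP-D3(BJ)/def2-SVP, gas phase; both reaction energies are taken between the separate, relaxed molecules of the two sides, the reactant side's energy being taken off the product side's; the class is one in which one molecule becomes two; 298.15 K, every species an ideal gas at 1 atm. A correction of -18.3 kcal/mol leads from this step's reaction energy of 22.4 kcal/mol in electronic energy to 4.1 kcal/mol in free energy. By itself the entropy term is -16.0 kcal/mol: each of the two products has translation and rotation of its own, where the one reactant had a single share; the remaining -2.3 kcal/mol of the correction comes from zero-point energy and thermal enthalpy.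

Whatever the class, over 8,144 computed steps in which one molecule becomes two, the largest with 24 non-hydrogen atoms, the corrections centre on a median of -15.1 kcal/mol, with four in five between -17.1 kcal/mol and -13.3 kcal/mol; for a step whose class is not counted, that gives: electronic reaction energy less 15.1 kcal/mol, margin 2.0 kcal/mol. The margin is too narrow for some kinds of splitting, though, which take off about 18 kcal/mol. In this class by itself 242 steps are counted: a median correction of -15.6 kcal/mol, with four in five from -17.3 kcal/mol to -14.8 kcal/mol; the step told here stands under that range. For a further step of the class: take 15.6 kcal/mol off its electronic reaction energy to obtain the one in free energy; margin 1.7 kcal/mol, that range's farthest reach from its median; the margins told here describe the correction's spread, not the reaction energy's accuracy.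

The coarser rule, worked on this step, gives 7.3 kcal/mol where the calculation has 4.1 kcal/mol: 3.2 kcal/mol apart, outside the coarser rule's margin of 2.0 kcal/mol. Worked with the class's median, 22.4 kcal/mol less 15.6 kcal/mol comes to 6.8 kcal/mol, 2.7 kcal/mol from the computed 4.1 kcal/mol, outside the class's margin of 1.7 kcal/mol; here the class's rule comes nearer.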